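`O=C1CC[N+:3](=[CH2:5])[N-:1]1.C=CC[CH:2]=[CH2:7]`

Among C5-C2, N1-C7, C5-N3 and C2-C7, which bonds have to be made and which have to give up a double bond in `O=C1CC[N+:3](=[CH2:5])[N-:1]1.C=CC[CH:2]=[CH2:7]>>C=CC[C@@H:2]1[CH2:5][N:3]2CCC(=O)[N:1]2[CH2:7]1`?

The step drawn here, read from left to right, is a 1,3-dipolar cycloaddition of an azomethine imine to an alkene.

Two bonds form: C5-C2 and N1-C7. C5-N3 drops to a single bond, and C2-C7 drops to a single bond.

Which molecule carries the charges? It is a ring of five atoms: N1, N3, two methylene carbons and a carbonyl carbon. N3 bears the formal positive charge and a double bond to C5, a methylene carbon outside the ring. N1 bears the formal negative charge and is bonded to N3 and to the carbonyl carbon.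

What does the other molecule bring? It is a chain of five carbons with a double bond at each end. C7 is the methylene end of the double bond that reacts. C2 is the other carbon of that double bond, and it holds one hydrogen and an allyl group.

What does the product look like as drawn? A new ring of five atoms closes through N1, N3, C5, C2 and C7, and it shares both nitrogens with the ring that holds the carbonyl group. Neither nitrogen bears a formal charge in the product, and C2 is a stereocentre that holds the allyl group.

Nothing was optimised in a solvent model: the gas-phase geometries are kept, and the energy in such a model is computed on them as they are; every barrier is taken from the separated molecules; all barriers rest on electronic energies from B3LYP-D3(BJ)/def2-SVP.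

In the gas phase this step's barrier is 6.3 kcal/mol; in a conductor-like polarizable continuum model of acetonitrile it is 10.2 kcal/mol, and the shift is +3.9 kcal/mol.

Across the 221 steps counted in this class, the shift of the barrier has +3.0 kcal/mol as its median and +1.4 kcal/mol to +5.1 kcal/mol as the span of eight in ten; this step is one of the counted; it lies within that span.

With a further step of the class in view, the class's rule gives that step's barrier in the conductor-like model of acetonitrile as the one in the gas phase plus 3.0 kcal/mol; the margin that goes with the estimate is 2.1 kcal/mol, the span's greatest distance from the median; no error of a continuum model is in that margin, only the spread of the shift; the margin of this class is larger than half of its median shift (2.1 kcal/mol against 3.0 kcal/mol): in eight of ten counted steps the barrier shifts the same way, by +1.4 kcal/mol at one end and +5.1 kcal/mol at the other.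

Worked through for this step, 6.3 kcal/mol plus 3.0 kcal/mol equals 9.3 kcal/mol, and the calculation in the conductor-like model of acetonitrile has 10.2 kcal/mol; the gap, 0.9 kcal/mol, lies inside the margin; had nothing been added, 3.9 kcal/mol would lie between the two.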